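What does this step do to its two molecules, and what margin do I keep on a further step of the same kind?

Read the groups next to the reacting atoms off the drawing: `c1coc([C:7]2=[CH:8][CH2:1][CH2:6][CH:13]=[CH:3]2)c1.O=C1OC(=O)[CH:9]=[CH:12]1>>c1coc(-[c:7]2[cH:3][cH:13][cH:6][cH:1][cH:8]2)c1.O=C1OC(=O)[CH2:9][CH2:12]1`. As drawn, from left to right, this step is a transfer of two hydrogens from a dihydroarene to an alkene, drawn as one step.

Take the dihydroarene on the left. It is a six-membered carbon ring with a furan ring as its one substituent, joined through C7. Its two drawn double bonds are C7-C8 and C13-C3. The other two ring carbons are C1 and C6, neighbours joined by the single bond C1-C6. Each of them is a methylene carbon with two hydrogens: H1 is on C1 and H6 is on C6. C1 has the alkene carbon C8 beside it, C6 has the alkene carbon C13, and the furan-bearing C7 lies one atom beyond C8.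

The alkene on the left is maleic anhydride, a five-membered ring of four carbons and one oxygen. Its double bond is C12-C9. C9 and C12 each carry one hydrogen, and each is bonded to a carbonyl carbon of the anhydride.

On the right, the six-membered ring has become a benzene ring with the furan ring on C7, and the anhydride has become succinic anhydride. New on the product side are H1-C12 and H6-C9; gone are H1-C1 and C6-H6. H1 passes from C1 to C12, and H6 passes from C6 to C9. C12-C9 drops to a single bond, and C9 and C12 each bear two hydrogens. C1-C6, C1-C8 and C6-C13 gain double-bond character as bonds of the benzene ring, where C7-C8 and C13-C3, drawn double on the left, also stand as ring bonds.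

The geometries come from B3LYP-D3(BJ)/def2-SVP and stay the same at both levels; all energies are electronic energies in the gas phase; each reaction energy is taken between the separate, relaxed molecules of the two sides. From M06-2X/def2-TZVP to ωB97M-V/def2-TZVP this step's reaction energy goes from -38.2 kcal/mol to -37.6 kcal/mol: a shift of +0.6 kcal/mol. For this class (42 counted steps), the shift has a median of +0.6 kcal/mol, eight of ten from +0.4 kcal/mol to +0.8 kcal/mol; among those counted, this step lies inside that span. For a further step in this class, the estimate of the reaction energy at ωB97M-V/def2-TZVP is the value at M06-2X/def2-TZVP plus 0.6 kcal/mol, usually to within 0.2 kcal/mol, that span's farthest reach from its median; that margin is on the change of level alone. Worked on this step, -38.2 kcal/mol plus 0.6 kcal/mol makes -37.6 kcal/mol: the value at ωB97M-V/def2-TZVP, to the tenth.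

How often such an estimate holds was counted on some computed cases of the class; for further cases it may hold less often.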